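I begin with the drawing: `COc1ccc2c([C:4](c3cc(OC)nc(OC)c3)=[CH2:5])c[nH]c2c1.C[CH:8]C>>COc1ccc2c([C:4](c3cc(OC)nc(OC)c3)[CH2:5][CH:8](C)C)c[nH]c2c1`. C4 carries two rings, an indole with a methoxy group and a pyridine with two methoxy groups. C5 is the methylene end, with two hydrogens. C8 is the radical carbon, with two methyl groups. I commit to the bond changes. C5-C8 forms, and C5-C4 drops to a single bond. In the product, C4 carries the unpaired electron.

Read left to right, the step is an addition of a carbon radical to the methylene end of a vinyl arene.

Now I take the forecaster's reasoning. The forecaster reasoned that attack at C5 would be open. It expected the unpaired electron on C4 to be shared with both rings. It concluded that this strongly stabilised radical should give a clearly exothermic step, with an early transition state and a long forming bond. The forecaster judged the isopropyl radical to be nucleophilic. It thought the electron-rich methoxyindole would work against polar assistance. It expected the pyridine ring to offer modest help. The forecaster pictured the radical resting on the large ring surface before attack. It reasoned that losing part of that contact at C5 would add to the barrier.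

Now the calculation. All is gas phase and electronic energy, with the complex of the two partners as the zero, unless said otherwise. Geometries and energies come from OrbMol v2, a neural network potential.

I look at the transition state. It has a C5-C8 distance of 2.36 Å at the transition state and a C5-C4 distance of 1.36 Å at the transition state. The forecast of 2.33 Å for C5-C8 was 0.03 Å too short. I set the other two structures beside it. The reactant shows a C5-C4 distance of 1.33 Å at the reactant end of the path. The product shows a C5-C4 distance of 1.50 Å at the product end of the path and a C5-C8 distance of 1.55 Å at the product end of the path.

How high is the climb? The calculation gives a barrier of 4.3 kcal/mol. The blind forecast of 6.0 kcal/mol for the barrier was 1.7 kcal/mol too high. And the whole step? I get a reaction energy of -32.0 kcal/mol between the minima at the two ends of the path. Only one starting conformer was followed. The potential was fitted to reproduce ωB97M-V/def2-TZVPD.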